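The groups on the reacting atoms can be read straight off the drawing: `Fc1cccc(S[C:2]([O:1][CH2:5][CH:9]=[CH2:4])=[S:7])c1>>Fc1cccc(S[C:2](=[O:1])[S:7][CH2:4][CH:9]=[CH2:5])c1`. The step drawn here, read from left to right, is a [3,3] rearrangement of an O-allylic thiono compound to the S-allylic thiolo compound, drawn as one step.

On the left stands `[CH2:4]=[CH:9][CH2:5][O:1][C:2](=[S:7])Sc1cccc(F)c1`. Its central carbon C2 is bonded to three atoms: to the sulfur S7 by a double bond, to the oxygen O1 by a single bond, and to another sulfur by a single bond. That other sulfur carries a benzene ring with fluorine meta to it. O1 carries the allyl chain: C5 is a methylene bonded to O1, C9 is the inner carbon with one hydrogen, and C4 is the terminal methylene, double-bonded to C9. On the right stands `[CH2:5]=[CH:9][CH2:4][S:7][C:2](=[O:1])Sc1cccc(F)c1`, with the allyl chain on S7 through C4 and with C5 as its terminal methylene. The new bond is S7-C4, between the sulfur and a methylene carbon. O1-C5 breaks. At the centre, C2-O1 rises to a double bond and S7-C2 drops to a single bond. In the chain, C5-C9 rises to a double bond and C9-C4 drops to a single bond.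

Electronic energies in the gas phase are used throughout; by reaction energy is meant the difference between the reactant and the product, each at its lowest located minimum; the two levels differ in how the energy is computed, not in the structures: the geometries are those of B3LYP-D3(BJ)/def2-SVP. The reaction energy of this step is -12.3 kcal/mol at M06-2X/def2-TZVP, -13.4 kcal/mol at ωB97M-V/def2-TZVP; the shift is -1.1 kcal/mol. For this class (344 counted steps), the shift has its median at -1.4 kcal/mol; -1.8 kcal/mol to -1.1 kcal/mol holds eight of ten; this step is among those counted and lies at the upper end of that span. For a further step in this class, take 1.4 kcal/mol off the value at M06-2X/def2-TZVP, and the result estimates that step's reaction energy at ωB97M-V/def2-TZVP; 0.4 kcal/mol is the margin, that span's farthest reach from its median; that margin is on the change of level alone. For this step the rule yields -12.3 kcal/mol less 1.4 kcal/mol, that is -13.7 kcal/mol; the value computed at ωB97M-V/def2-TZVP is -13.4 kcal/mol; the difference, 0.3 kcal/mol, is inside the margin.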